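On seeing `c1(Cn2cnc3[c:9](ncnc32)[CH:3]=[CH2:4])ccccc1.F[C:7](F)F>>F[C:7](F)(F)[CH2:4][CH:3][c:9]1c2ncn(Cc3ccccc3)c2ncn1`, the forecaster thought of a highly reactive, electrophilic radical attacking the open terminal carbon C4. The change drawn is an addition of a carbon radical at the unsubstituted end of a vinyl arene. The substrate carries its vinyl group, C3 and C4, on ring carbon C9, and a benzyl group sits on a ring nitrogen. The drawing shows one new bond, C4-C7, and no bond breaks. In the product the trifluoromethyl group stands on C4 and the unpaired electron on C3.

The forecaster reasoned that a strong sigma bond would replace the vinyl pi bond, and that the new radical at C3 would be stabilised by conjugation with the ring. A strongly downhill addition of this kind should have an early transition state. The new bond would be long there, and the vinyl group should be barely distorted. The forecaster expected the developing conjugation at C3 to help the attack. The ring nitrogens should work somewhat against this, since they would reduce the polar help open to an electrophilic radical. The forecaster judged that the alkene would stay very reactive all the same.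

The forecaster then turned to free energy. It argued that two partners lying together would have paid the translational cost for the most part. It reasoned that the transition state would be tighter than that floppy pairing, so the free energy barrier should come out above the electronic one. For the forming C4-C7 bond, the forecaster expected a length typical of an early transition state, clearly beyond a normal single bond. The forecaster concluded with one figure for each.

Now for the calculation. Barriers start from the complex of both partners, in gas-phase free energy (1 atm, 298 K, low modes treated after Grimme). Both energies and geometries stem from OrbMol v2, a neural network potential.

How high is the climb? In the calculation the addition costs a barrier of 2.9 kcal/mol. The blind forecast of 3.0 kcal/mol for the barrier proved 0.1 kcal/mol too high. Next comes a -41.8 kcal/mol reaction energy, between the minima at either end. One conformer and arrangement of the partners was followed, and a lower one is not ruled out.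

Now the geometry, one bond at a time. The vinyl double bond shows C4-C3 measuring 1.33 Å at the reactant end, C4-C3 at 1.34 Å at the saddle and C4-C3 at 1.49 Å at the product end. The link between the vinyl group and the ring shows C3-C9 at 1.47 Å at the path's reactant end, C3-C9 at 1.46 Å in the transition structure and C3-C9 at 1.40 Å at the path's product end. That leaves the new bond, with C4-C7 measuring 1.51 Å at the path's end and C4-C7 at 2.51 Å in the transition structure. The forecast of 2.38 Å for C4-C7 proved 0.13 Å too short. The potential was built to copy ωB97M-V/def2-TZVPD.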